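Reaction as drawn, with the groups on the reacting atoms to be read straight off it: `c1ccc([C:9]#[N+:6][CH2-:1])cc1.Fc1cccc([C:5]#[CH:3])c1>>Fc1cccc([C:5]2=[CH:3][C:9](c3ccccc3)=[N:6][CH2:1]2)c1`. As drawn, from left to right, this step is a 1,3-dipolar cycloaddition of a nitrile ylide to an alkyne.

The ylide is `[CH2-:1][N+:6]#[C:9]c1ccccc1`. A phenyl ring sits on C9, which is triply bonded to N6; N6 carries the formal plus charge and is joined to C1, a methylene end with two hydrogens and the formal minus charge. The alkyne is `[CH:3]#[C:5]c1cccc(F)c1`. C3 is its terminal carbon, with one hydrogen, and C5 is its internal carbon, which bears a phenyl ring with fluorine meta to the alkyne.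

The product is `Fc1cccc([C:5]2=[CH:3][C:9](c3ccccc3)=[N:6][CH2:1]2)c1`, a neutral molecule with a five-membered ring made of C1, N6, C9, C3 and C5: four carbons and one nitrogen. Two bonds form. C9-C3 joins the phenyl-bearing end of the ylide to the terminal alkyne carbon, and C1-C5 joins the methylene carbon to the aryl-bearing alkyne carbon. No bond breaks outright as drawn. C3-C5 is a triple bond in the alkyne and a double bond in the ring. C9 and N6 are triply bonded in the ylide and doubly bonded in the ring. C1 is a ring methylene between N6 and C5, and neither C1 nor N6 has a formal charge on the product side.

All energies are electronic energies in the gas phase; the geometries come from B3LYP-D3(BJ)/def2-SVP and stay the same at both levels; by reaction energy is meant the difference between the separate, relaxed molecules of the two sides. From B3LYP-D3(BJ)/def2-SVP to ωB97M-V/def2-TZVP this step's reaction energy goes from -94.7 kcal/mol to -97.3 kcal/mol, a shift of -2.6 kcal/mol. Among the 296 steps counted for this class, the median shift is -2.9 kcal/mol, with eight of ten between -4.5 kcal/mol and -2.2 kcal/mol; this step, one of those counted, lies inside that span. As to a further step of the class, take 2.9 kcal/mol off its reaction energy at B3LYP-D3(BJ)/def2-SVP to estimate the one at ωB97M-V/def2-TZVP, give or take 1.6 kcal/mol, as far as that span reaches from the median; the margin is on the shift between the two levels alone, not on how accurate either level is. This step by the rule: -94.7 kcal/mol less 2.9 kcal/mol comes to -97.6 kcal/mol, where ωB97M-V/def2-TZVP gives -97.3 kcal/mol; the difference, 0.3 kcal/mol, is inside the margin.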